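`C[C:3](C)=[O+:7][O-:1].FC(F)(F)C1([OH:6])CCCC1`

Two methyl groups sit on C3 of the left-hand molecule. C3 is double-bonded to O7, which bears a formal positive charge, and O7 carries the terminal O1, which bears a formal negative charge. The right-hand molecule is built on a five-membered carbon ring. One ring carbon bears both the trifluoromethyl group and O6, and H6 sits on O6. The step as drawn is `C[C:3](C)=[O+:7][O-:1].FC(F)(F)C1([OH:6])CCCC1>>C[C:3](C)([O:7][OH:1])[O:6]C1(C(F)(F)F)CCCC1`.

The step drawn here, read from left to right, is an addition of the O-H bond of a single water or alcohol molecule across a carbonyl oxide, computed in the gas phase. Partner A is `C[C:3](C)=[O+:7][O-:1]`, which bears O1, C3 and O7, and partner B is `[OH:6]C1(C(F)(F)F)CCCC1`, which bears O6 and H6.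

Which bonds have to change? Two bonds form and one breaks: C3-O6 and O1-H6 are new, and O6-H6 is lost. C3-O7 drops to a single bond. Does all of this happen in one passage, or does the path break into stages? The path has a single stage.

What does the saddle point look like? The optimised structure has lengths of 2.10 Å for C3-O6 and 1.24 Å for O1-H6 and 1.21 Å for O6-H6 at the transition state. For comparison, the path ends with C3-O6 measuring 1.43 Å at the product end of the path and O1-H6 measuring 0.98 Å. On the other side stands O6-H6 measuring 1.00 Å at the reactant end of the path.

Bond orders are Wiberg bond orders in the IAO basis and charges are IAO charges, at B3LYP-D3(BJ)/def2-SVP. How far has each bond come? C3-O6 has covered 31% of the way to its product bond order at the transition state. O1-H6 has covered 40% of the way to its product bond order, and O6-H6 has covered 38% of the way to its product bond order. What of the two bonds to H6? Along the path O1-H6 and O6-H6 change together, and O1-H6 and O6-H6 are about equally far along at the transition state. Where does the saddle point lie between the two ends? On average the three forming and breaking bonds stand at 36% of their change in bond order at the transition state, and this is an early transition state.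

Which pair of frontier orbitals stands closer in energy? The gap from the HOMO of partner A to the LUMO of partner B at B3LYP-D3(BJ)/def2-SVP, 7.1 eV, is larger than the gap from the HOMO of partner B to the LUMO of partner A at B3LYP-D3(BJ)/def2-SVP, 6.3 eV.

How high is the climb? The setting, unless another is named: electronic energy, B3LYP-D3(BJ)/def2-TZVP//B3LYP-D3(BJ)/def2-SVP, the gas phase, with a barrier measured from the separated molecules. The calculation gives a -0.1 kcal/mol barrier above the separated molecules, in electronic energy at B3LYP-D3(BJ)/def2-TZVP//B3LYP-D3(BJ)/def2-SVP in the gas phase, and beside it stands a 14.9 kcal/mol barrier above the complex of the two partners, in electronic energy at B3LYP-D3(BJ)/def2-TZVP//B3LYP-D3(BJ)/def2-SVP in the gas phase.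

The separated molecules first bind to a complex that lies 15.0 kcal/mol below them; the saddle point lies above that complex and below the separated molecules: hence the minus sign.

What does it cost to bend each partner into shape? The electronic distortion energy of partner A at B3LYP-D3(BJ)/def2-SVP in the gas phase, 16.6 kcal/mol, is smaller than that of partner B, 25.2 kcal/mol. What do the partners get back from their contact? The saddle point has an electronic interaction energy of -49.2 kcal/mol between the two distorted partners at the transition state at B3LYP-D3(BJ)/def2-SVP in the gas phase.

Where does the step end? In the calculation the step closes with a reaction energy that comes to -28.2 kcal/mol between the separate, relaxed molecules of the two sides, in electronic energy at B3LYP-D3(BJ)/def2-TZVP//B3LYP-D3(BJ)/def2-SVP in the gas phase. For steps of this kind the more reliable ωB97M-V/def2-TZVP puts the reaction energy about 8 kcal/mol lower than B3LYP-D3(BJ)/def2-TZVP does, which would make it about -36 kcal/mol for this step.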